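The ring of atoms in which the bonds change can be traced in the reaction as drawn, `Clc1ccc([N:7]=[N+:5]=[N-:1])cc1.C[CH:8]=[CH2:3]>>C[C@H:8]1[N:7](c2ccc(Cl)cc2)[N:5]=[N:1][CH2:3]1`: at the saddle point, the reacting atoms N7, N5, N1, C3 and C8 form a ring of five atoms. As drawn, from left to right, this step is a 1,3-dipolar cycloaddition of an azide to an alkene.

In the azide, N7 carries the chlorinated benzene ring and N1 is the terminal nitrogen. In the alkene, C8 carries the methyl group and C3 is the methylene end. Two bonds form, N7-C8 and N1-C3. C8-C3 drops to a single bond, and N7-N5 drops to a single bond.

The saddle point and the minima on both sides were optimised at B3LYP-D3(BJ)/def2-SVP in the gas phase, and each of the other levels is a single point on those geometries. This discussion stays with this one saddle point and the two sides of the step. What does each change of level do to the barrier, and how high does the barrier stand at each level?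

One convention applies to the energies: unless something else is named, barriers are counted from the separated molecules and given in electronic energy, in the gas phase, at B3LYP-D3(BJ)/def2-SVP.

The geometry's own level contains a dispersion term, and its contribution comes first: at B3LYP-D3(BJ)/def2-SVP, in electronic energy, the D3(BJ) dispersion term lowers the barrier, counted from the separated molecules, by 6.8 kcal/mol. A change of functional at the same basis set is the next case: in electronic energy in the gas phase, the change from B3LYP-D3(BJ)/def2-SVP to ωB97X-D/def2-SVP//B3LYP-D3(BJ)/def2-SVP raises the barrier, counted from the separated molecules, by 4.1 kcal/mol. With that functional kept, the basis set is changed: in electronic energy in the gas phase, the change from B3LYP-D3(BJ)/def2-SVP to ωB97X-D/def2-TZVP//B3LYP-D3(BJ)/def2-SVP raises the barrier, counted from the separated molecules, by 7.7 kcal/mol. With that basis set kept, a further functional is taken: in electronic energy in the gas phase, the change from B3LYP-D3(BJ)/def2-SVP to ωB97M-V/def2-TZVP//B3LYP-D3(BJ)/def2-SVP raises the barrier, counted from the separated molecules, by 6.3 kcal/mol. The last level brings another functional and another basis set: in electronic energy in the gas phase, the change from B3LYP-D3(BJ)/def2-SVP to M06-2X/6-311+G(d,p)//B3LYP-D3(BJ)/def2-SVP raises the barrier, counted from the separated molecules, by 5.2 kcal/mol.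

Now the barriers themselves, in the same order of levels. The geometry's own level assigns the step a 12.6 kcal/mol barrier above the separated molecules, in electronic energy at B3LYP-D3(BJ)/def2-SVP in the gas phase. With the dispersion term taken off, the calculation arrives at a 19.4 kcal/mol barrier above the separated molecules, in electronic energy at B3LYP/def2-SVP//B3LYP-D3(BJ)/def2-SVP in the gas phase. The next level assigns a 16.7 kcal/mol barrier above the separated molecules, in electronic energy at ωB97X-D/def2-SVP//B3LYP-D3(BJ)/def2-SVP in the gas phase. The other basis set gives a 20.3 kcal/mol barrier above the separated molecules, in electronic energy at ωB97X-D/def2-TZVP//B3LYP-D3(BJ)/def2-SVP in the gas phase. The further functional gives an 18.9 kcal/mol barrier above the separated molecules, in electronic energy at ωB97M-V/def2-TZVP//B3LYP-D3(BJ)/def2-SVP in the gas phase. The last level has a 17.8 kcal/mol barrier above the separated molecules, in electronic energy at M06-2X/6-311+G(d,p)//B3LYP-D3(BJ)/def2-SVP in the gas phase.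

What of the two ends of the step, taken in the same order? The geometry's own level assigns a reaction energy that comes to -28.6 kcal/mol between the separate, relaxed molecules of the two sides, in electronic energy at B3LYP-D3(BJ)/def2-SVP in the gas phase. With the dispersion term taken off, the calculation arrives at a reaction energy that comes to -21.8 kcal/mol between the separate, relaxed molecules of the two sides, in electronic energy at B3LYP/def2-SVP//B3LYP-D3(BJ)/def2-SVP in the gas phase. The next level assigns a reaction energy that comes to -35.6 kcal/mol between the separate, relaxed molecules of the two sides, in electronic energy at ωB97X-D/def2-SVP//B3LYP-D3(BJ)/def2-SVP in the gas phase. The other basis set gives a reaction energy that comes to -29.4 kcal/mol between the separate, relaxed molecules of the two sides, in electronic energy at ωB97X-D/def2-TZVP//B3LYP-D3(BJ)/def2-SVP in the gas phase. The further functional gives a reaction energy that comes to -31.3 kcal/mol between the separate, relaxed molecules of the two sides, in electronic energy at ωB97M-V/def2-TZVP//B3LYP-D3(BJ)/def2-SVP in the gas phase. The last level has a reaction energy that comes to -32.2 kcal/mol between the separate, relaxed molecules of the two sides, in electronic energy at M06-2X/6-311+G(d,p)//B3LYP-D3(BJ)/def2-SVP in the gas phase.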